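I start with what is drawn. One partner is `Cl[C:6](=[CH2:4])[CH:1]=[O:2]`. Its chain runs C4, C6, C1, O2. C4 is a methylene end. C6 bears the chlorine. C1 is the aldehyde carbon, and O2 is its oxygen. The other partner is `CO[C:5](OC)=[CH2:3]`. C3 is again a methylene end. C5 carries both methoxy groups.

The product is `CO[C:5]1(OC)[O:2][CH:1]=[C:6](Cl)[CH2:4][CH2:3]1`. I read the changes off the drawing. C4-C3 forms. O2-C5 forms. C4-C6 drops to a single bond, and C3-C5 drops to a single bond as well. C1-O2 drops to a single bond. C6-C1 rises to a double bond. The drawn product holds a six-membered ring with one oxygen in it.

What would one expect from the structures alone? The forecaster reasoned that the carbonyl group and the chlorine leave C4 poor in electrons. It reasoned that the two methoxy oxygens push density onto C3. The forecaster pictured C5 as the carbon that would turn cation-like once C3 gives up its pair, and it thought that two alkoxy groups would steady such a centre. C3 should then attack C4 first, through one transition state. The oxygen end was expected to collapse onto C5 only beyond the barrier, so that the path would run in two stages. The forecaster judged the two partners to be a good electronic pair, so the barrier should be low. The transition state was expected to come early, since only one bond would be partly made there.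

Now I walk the path. I fix my conventions before any number: the level is B3LYP-D3(BJ)/def2-SVP in the gas phase and the energies are given in electronic energy, unless something else is named; a barrier is counted from the complex of the two partners. On the bonds, the bond orders are of Wiberg's kind, in the IAO basis.

I go to the top of the climb and look at both new contacts. There, at 25% of the stretch of the path in which the bonds change the electronic energy at B3LYP-D3(BJ)/def2-SVP in the gas phase is 9.9 kcal/mol above the complex of the two partners, with C4-C3 at 2.02 Å (bond order 0.48), O2-C5 at 2.92 Å (0.06). Where is the saddle point itself? I note that the transition state lies at 26% of the stretch of the path in which the bonds change. Its place on the path: the blind forecast that the transition state would be early holds: judged by how far the bond changes have come, the transition state is early.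

How high is the top? The path's own level yields a barrier in electronic energy above the complex of the two partners at B3LYP-D3(BJ)/def2-SVP in the gas phase that comes to 9.9 kcal/mol. The single point on the same geometry has a barrier in electronic energy above the complex of the two partners at ωB97M-V/def2-TZVP//B3LYP-D3(BJ)/def2-SVP in the gas phase that comes to 15.9 kcal/mol. As to the height, the blind forecast of 11.0 kcal/mol for the barrier in electronic energy above the complex of the two partners at B3LYP-D3(BJ)/def2-SVP in the gas phase was 1.1 kcal/mol too high, which counts as a hit.

Next I ask which bond moves when. The blind forecast that C4-C3 would change before O2-C5 along the path holds: along the path C4-C3 changes before O2-C5.

What remains is the oxygen end, so I go to the product end of the stretch and look at O2-C5 again. In the calculation, at 98% of the stretch of the path in which the bonds change the electronic energy at B3LYP-D3(BJ)/def2-SVP in the gas phase is 16.5 kcal/mol below the complex of the two partners, with C4-C3 at 1.53 Å (bond order 0.99), O2-C5 at 1.55 Å (0.77). The ring is drawn closed in the product. My remaining question is whether anything rests on the way there. On the form of the path, the blind forecast that the path would run in two stages holds: the path runs in two stages through a single transition state, with no minimum between them.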